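A: The forecaster thought at once of a benzene ring on seeing this step: `c1cc([C@:5]23[CH:3]=[CH:6][C@H:4]([CH:7]=[CH:2]2)[CH2:8][CH2:10]3)ccn1>>c1cc(-[c:5]2[cH:3][cH:6][cH:4][cH:7][cH:2]2)ccn1.[CH2:8]=[CH2:10]`.

B: What can be read off the drawing?

A: C5 and C4 are bridgeheads. C5 bears the pyridyl group, and C4 bears a hydrogen. Three bridges join them. One runs through C3 and C6, which share a double bond. A second runs through C2 and C7, which also share a double bond. The third is the saturated bridge of C10 and C8. The bonds C5-C10 and C4-C8 break, and C8-C10 rises to a double bond as ethylene leaves.

B: And the name of the step?

A: As drawn, from left to right, this step is a retro-Diels-Alder loss of an alkene from a bicyclooctadiene to an arene.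

B: What did the forecaster make of the height of the climb?

A: It reasoned that both bonds would have to stretch before the new ring paid anything back. The forecaster expected the pyridyl group on C5 to help a little.

B: Help how? And what of the two lengths?

A: The forecaster reasoned that C5 would take on partial radical or cationic character as its bond to C10 stretched. It argued that this character would conjugate with the aryl ring. The forecaster judged the tertiary bond at C5 to be weaker than the secondary one at C4. It expected C5-C10 to be stretched further than C4-C8.

B: What look did it give the transition state?

A: The forecaster pictured a ring only partly formed and breaking bonds short of separation in a geometry distant from the reactant. It concluded that the transition state would be central.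

B: Now the calculation. What sort of saddle point is there?

A: The optimised structure has a single imaginary frequency of 578i cm-1, and along the path the bonds change in one stage.

B: How high does it stand?

A: Barriers are counted from the reactant at its lowest located minimum; unless something else is named they are given in free energy (harmonic, 1 atm), in the gas phase, at ωB97M-V/def2-TZVP//B3LYP-D3(BJ)/def2-SVP. The calculation gives a barrier in free energy (harmonic, 1 atm) above the reactant at its lowest located minimum at ωB97M-V/def2-TZVP//B3LYP-D3(BJ)/def2-SVP in the gas phase that comes to 30.9 kcal/mol. The blind forecast of 37.0 kcal/mol for the barrier in free energy (harmonic, 1 atm) above the reactant at its lowest located minimum at ωB97M-V/def2-TZVP//B3LYP-D3(BJ)/def2-SVP in the gas phase was 6.1 kcal/mol too high.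

B: And the far side of the climb?

A: The two products come with a -17.3 kcal/mol reaction energy in free energy (harmonic, 1 atm) between the separate, relaxed molecules of the two sides at ωB97M-V/def2-TZVP//B3LYP-D3(BJ)/def2-SVP in the gas phase.

B: Take the bond at the pyridyl-bearing carbon.

A: The path opens with C5-C10 measuring 1.59 Å at the reactant end of the path and arrives at C5-C10 measuring 2.16 Å at the transition state. The forecast of 2.25 Å for C5-C10 was 0.09 Å too long, which counts as a hit.

B: And the bond at the other bridgehead?

A: Here the path has C4-C8 measuring 1.57 Å at the reactant end of the path and then C4-C8 measuring 2.02 Å at the transition state. The forecast of 2.15 Å for C4-C8 was 0.13 Å too long, which counts as a hit.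

B: How does the motion at the saddle point divide between the two?

A: Of the stretching of the two breaking bonds in the imaginary mode, C5-C10 makes up 36%. Read from the other bond, of the stretching of the two breaking bonds in the imaginary mode, C4-C8 makes up 64%.

B: How far have the bonds come?

A: By bond order is meant the Wiberg bond order in the IAO basis, by charge the IAO charge, at B3LYP-D3(BJ)/def2-SVP. The breaking bonds show a C5-C10 bond order of 0.44 at the transition state and a C4-C8 bond order of 0.52. The leaving bridge has a C8-C10 bond order of 1.40. Around the ring stand a C5-C3 bond order of 1.17, a C3-C6 bond order of 1.69 and a C6-C4 bond order of 1.18. In terms of progress, C5-C10 stands at 52% of its change in bond order, and C4-C8 stands at 45% of its change in bond order. On average the two breaking bonds stand at 49% of their change in bond order.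

B: So what is the look of the transition state?

A: The blind forecast that the transition state would be central holds: the saddle point is central.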